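`C1CC12[CH:8]=[CH:3][CH:2]=[CH:4]2.CS(=O)(=O)/[CH:7]=[CH:1]/C>>CS(=O)(=O)[C@H:7]1[C@@H:4]2C3(CC3)[C@@H:8]([CH:3]=[CH:2]2)[C@@H:1]1C`

`C1CC12[CH:8]=[CH:3][CH:2]=[CH:4]2.C/[CH:1]=[CH:7]/C#N>>C[C@H:1]1[C@H:8]2C3(CC3)[C@H:4]([CH:2]=[CH:3]2)[C@@H:7]1C#N`

The two reactions drawn here belong to one class: read from left to right, each is a Diels-Alder reaction.

The methylsulfonyl member and the cyano member start from the same diene: a five-membered carbon ring with double bonds C8-C3 and C2-C4, whose remaining ring atom, bonded to C8 and C4, also belongs to a cyclopropane ring. The partner in each member is an alkene with the double bond C1-C7, a methyl group on C1, and a second substituent on C7, drawn trans to that methyl group. Two bonds form, C8-C1 and C4-C7, and no bond breaks. C8-C3, C2-C4 and C1-C7 each drop to a single bond, and C3-C2 rises to a double bond. The one group that is changed stands on C7: a methylsulfonyl group, attached through sulfur, in the methylsulfonyl member, and a cyano group, attached through its carbon, in the cyano member. It sits directly on an atom that gains a bond. Each product holds a new six-membered ring of C1, C7, C4, C2, C3 and C8, bridged between C8 and C4 by the carbon shared with the intact cyclopropane ring.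

The barriers are given in electronic energy, all of them at B3LYP-D3(BJ)/def2-SVP; a barrier means, for both members, the height above the separated molecules; the energies in both media rest on the geometries optimised in the gas phase; two barriers that lie 1.0 kcal/mol or less apart count as too close to call.

For the methylsulfonyl member the barrier in the gas phase is 8.5 kcal/mol, for the cyano member it is 14.6 kcal/mol, a gap of 6.1 kcal/mol with the methylsulfonyl member as the lower.

The methylsulfonyl member's barrier stands at 9.9 kcal/mol and the cyano member's at 15.0 kcal/mol in a conductor-like polarizable continuum model of toluene: the methylsulfonyl member has the lower barrier, by 5.1 kcal/mol.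

With the change of medium the methylsulfonyl member's barrier moves by +1.4 kcal/mol and the cyano member's by +0.4 kcal/mol; the gap, the cyano member's barrier less the methylsulfonyl member's, goes from +6.1 kcal/mol to +5.1 kcal/mol: a move of 1.0 kcal/mol.

With 3,493 pairs of 3,736 reactions of this class counted, 0.4 kcal/mol is the median size of a barrier's move and 0.2 kcal/mol that of a gap's; eight of ten gaps move by 0.5 kcal/mol or less; counted over the 2,041 pairs whose gap is called in the gas phase: the same order in the conductor-like model of toluene in 1,891, the other order in none, too close to call in 150; this pair is among those counted.

For a further pair of this class, what the gap is in the gas phase serves as the estimate in the conductor-like model of toluene, and eight of ten stay within 0.5 kcal/mol of that; the barriers themselves move at least twice as far: 0.4 kcal/mol in the median against 0.2 kcal/mol; the 0.5 kcal/mol comes from the spread of the gaps' moves and says nothing of the error of the continuum model.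

This pair's own move of the gap, 1.0 kcal/mol, lies beyond the 0.5 kcal/mol that covers eight cases of ten; and the order stands: the lower barrier is the methylsulfonyl member's in the gas phase and in the conductor-like model of toluene.

How often such an estimate holds was counted on some computed cases of the class; for further cases it may hold less often.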